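The benzene ring with its fused oxygen ring, the thiourea arm on that ring and the nitrophenyl group at the end of the arm stay the same on both sides of the step. The sulfur stays on the thiourea carbon, and the nitro group stays on the outer phenyl ring.

`[Pd+:5]<-1(<-[CH2:6]=[CH2:3]1)(<-[P:1](C)(C)C)([c:2]1cc2[C@H](CCOc2cc1)NC(Nc1cc(ccc1)[N+](=O)[O-])=S)<-[P:4](C)(C)C>>[Pd+:5]1(<-[P:1](C)(C)C)(<-[c:2]2(cc3c(cc2)OCC[C@@H]3NC(=S)Nc2cccc(c2)[N+]([O-])=O)[CH2:3][CH2:6]1)<-[P:4](C)(C)C`

What happens here is the shift of an aryl carbon from cationic palladium to a bound alkene. On the left, Pd5 holds the aryl carbon C2, the alkene carbons C6 and C3, and the phosphorus atoms P1 and P4. At the start Pd5 holds two trimethylphosphine ligands. A neural network potential named OrbMol v2 gave both energies and geometries. An arrow shows a ligand atom that lends electrons to the metal, and neighbouring carbons with arrows are held side-on as one unit. The system is a cation with one charge, treated without a counterion. On the right, a ring runs through Pd5, C2, C3 and C6. Which alkene carbon does the aryl carbon take? As drawn, C2-C3 forms, Pd5-C3 breaks, C6-C3 drops from a double to a single bond, Pd5-C6 becomes a full single bond and Pd5-C2 loosens. What becomes of C2 on the metal once it has joined C3? At the end C2 still fills a site on Pd5, and the drawing gives this looser hold as an arrow. Does the alkene need to turn before C2 can reach it? The alkene starts in the plane of the other ligands, so no turn from an upright form is in the barrier. Which atoms sit opposite each other on Pd5? On Pd5, C2 lies opposite P4 at the start and C6 opposite P1 at the end; rearranged forms were not computed.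

Now the shape at the three points. How far along is the new bond at the transition state? C2-C3 goes from 2.61 Å at the start to 2.05 Å at the transition state and to 1.52 Å at the end. C6-C3 passes from 1.35 Å through 1.41 Å at the saddle point to 1.52 Å. At the start Pd5-C2 is 2.06 Å, at the transition state 2.14 Å. At the saddle point Pd5-C6 is 2.13 Å, at the end 2.05 Å. Does Pd5 let go of C3 early or late? Pd5-C3 stands at 2.34 Å at the transition state, against 2.37 Å at the start and 2.67 Å at the end. On the phosphorus side, Pd5-P4 runs from 2.41 Å at the start to 2.32 Å at the transition state and to 2.24 Å at the end, and Pd5-P1 goes from 2.30 Å through 2.34 Å at the transition state to 2.41 Å.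

OrbMol v2 was fitted to ωB97M-V/def2-TZVPD; a small network trained at that level on similar steps corrected the electronic energies. The energies now complete the walk through this step. Barriers count from the starting minimum, as gas-phase electronic energy. The step takes a climb of 5.7 kcal/mol to the saddle point. The path was followed from one starting conformer. Counted from the start, the final form is 18.9 kcal/mol lower, and the final form faces a barrier of 24.6 kcal/mol for the way back. Just this one step of the cycle was computed.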